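The starting structure `C/[C:7](N)=[CH:1]/[C:3](O)=[CH:9]\C` is an open chain of four reacting carbons, C7, C1, C3 and C9, drawn with double bonds at both ends of that chain. C7 carries an amino group and a methyl group. C1 carries only hydrogen. C3 carries a hydroxyl group. C9 carries a methyl group and one hydrogen. The chain ends C7 and C9 are not bonded in the starting structure, and a ring of four atoms closes when they join.

Both paths are drawn with the same bond changes. C7-C9 forms. C7-C1 drops to a single bond, C3-C9 drops to a single bond, and C3-C1 rises to a double bond. In the product the hydroxyl group still stands on a doubly bonded carbon, C3, while C7 and C9 each have four single bonds and become stereocentres. The two paths therefore make and break the same bonds, and their drawings differ only in how the product is written. Path 2 is `C/[C:7](N)=[CH:1]/[C:3](O)=[CH:9]\C>>C[C@:7]1(N)[CH:1]=[C:3](O)[C@@H:9]1C`, and its product `C[C@H]1C(O)=C[C@]1(C)N` has the configuration at both new stereocentres spelled out. Path 1 ends in `CC1C(O)=CC1(C)N`, the same connectivity with the configuration left open. That drawing could stand for either diastereomer, so it does not tell whether the two products differ. Since the starting structure is achiral, the reaction gives both enantiomers, and the hand drawn cannot explain any gap between the numbers of the two paths.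

What would one expect from these drawings alone? The forecaster reasoned that both paths describe one and the same ring closure of the chain ends. It reasoned that the thermal closure should allow one relative sense of rotation of the two ends, which should fix the relative arrangement of the two methyl groups. The forecaster argued that the two directions of that rotation would lead to mirror-image products of one diastereomer. The forecaster held that the starting structure has no handedness, so the two mirror-image saddle points should be equal in energy. In the forecaster's view, path 2 would be one of these mirror images written out and path 1 the same step with the configuration unassigned. Any contact between the groups turning inward was expected to be identical on both paths. Any leftover difference was expected to come only from slightly different placements of the hydrogens on the hydroxyl and amino groups.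

The saddle points come next, and in each the reacting atoms form a ring of four atoms. On terms, by bond order is meant the Wiberg bond order in the IAO basis, by charge the IAO charge, at B3LYP-D3(BJ)/def2-SVP. For the place of the saddle point along the closure, the calculation finds that the transition state is central in both paths. Set side by side, the two paths are about the same in the C7-C9 distance, the charge on C9 and the charge on C7, all at the transition state.

The question is then how high each climb is, and an energy convention is needed: what follows is electronic energy at ωB97M-V/def2-TZVP on geometries from B3LYP-D3(BJ)/def2-SVP in the gas phase wherever nothing else is named, with each barrier counted from the minimum at the reactant end of the path. According to the calculation, the barrier in electronic energy above the minimum at the reactant end of the path at ωB97M-V/def2-TZVP//B3LYP-D3(BJ)/def2-SVP in the gas phase of path 2 and that of path 1 lie 0.0 kcal/mol apart, which counts as about the same. The barriers computed for path 2 and path 1 lie too close to name either as the lower. Only three quarters of the levels tried name the same barrier as the lower, and the level of each verdict stands beside it. The geometry's own level can be consulted as well. There the calculation gives a barrier of 49.6 kcal/mol in electronic energy above the minimum at the reactant end of the path at B3LYP-D3(BJ)/def2-SVP in the gas phase on path 2. The other route shows a barrier of 49.6 kcal/mol in electronic energy above the minimum at the reactant end of the path at B3LYP-D3(BJ)/def2-SVP in the gas phase on path 1.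

What does the ring cost once it is closed? By the calculation, the reaction energy in electronic energy between the minima at the two ends of the path at ωB97M-V/def2-TZVP//B3LYP-D3(BJ)/def2-SVP in the gas phase on path 1, 12.2 kcal/mol, and that on path 2, 12.2 kcal/mol, are about the same.

On the two barriers: the blind forecast that the two barriers would come out about the same holds: the barrier in electronic energy above the minimum at the reactant end of the path at ωB97M-V/def2-TZVP//B3LYP-D3(BJ)/def2-SVP in the gas phase on path 1, 52.1 kcal/mol, and that on path 2, 52.1 kcal/mol, are about the same.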